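In `C/[N+:9]([CH2-:5])=[CH:4]/C#N.CS[C:3]#[C:8]C>>CS[C:3]1=[C:8](C)[C@@H:4](C#N)[N:9](C)[CH2:5]1` no bond has to break outright, and two bonds have to be made, C4-C8 and C5-C3. As drawn, from left to right, this step is a 1,3-dipolar cycloaddition of an azomethine ylide to an alkyne. The ylide `[CH2-:5]/[N+:9](C)=[CH:4]\C#N` has a formally cationic nitrogen, N9, which carries a methyl group, a double bond to C4 and a single bond to the formally anionic methylene carbon C5. C4 carries one hydrogen and the cyano group. The alkyne `C[C:8]#[C:3]SC` is an open chain with a triple bond between C3 and C8; C3 carries a methylthio group and C8 a methyl group. The product `CS[C:3]1=[C:8](C)[C@@H:4](C#N)[N:9](C)[CH2:5]1` is a neutral five-membered ring of one nitrogen and four carbons. In it, the new bond C4-C8 joins the cyano-bearing carbon to the methyl-bearing alkyne carbon, and the new bond C5-C3 joins the methylene carbon to the sulfur-bearing alkyne carbon. The triple bond C8-C3 is a double bond on the product side, inside the ring. N9 carries no formal charge on this side and has a single bond to C4, and C4 is a stereocentre, drawn with one configuration. The comparison is of electronic energies in the gas phase; by reaction energy is meant the difference between the separate, relaxed molecules of the two sides; one set of geometries, optimised at B3LYP-D3(BJ)/def2-SVP, serves both levels. At M06-2X/def2-TZVP this step's reaction energy is -70.8 kcal/mol; at ωB97M-V/def2-TZVP it is -76.6 kcal/mol: a shift of -5.8 kcal/mol. Over 482 counted steps of this class, the median shift is -5.5 kcal/mol, with eight of ten between -6.7 kcal/mol and -4.3 kcal/mol; this step, one of those counted, lies inside that span. As to a further step of the class, the reaction energy at ωB97M-V/def2-TZVP is estimated as the one at M06-2X/def2-TZVP less 5.5 kcal/mol, usually to within 1.2 kcal/mol, as far as that span reaches from the median; that margin is on the change of level alone. Applied to this step, the rule turns -70.8 kcal/mol into -76.3 kcal/mol (less 5.5 kcal/mol); the calculation at ωB97M-V/def2-TZVP has -76.6 kcal/mol; the difference, 0.3 kcal/mol, is inside the margin.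

How often such an estimate holds was counted on some computed cases of the class; for further cases it may hold less often.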